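`C[N:2]=[N+:4]=[N-:1].CC(=O)N[C:5](C)=[CH2:9]`

Two bonds have to be made, N2-C9 and N1-C5, and no bond is drawn as breaking: `C[N:2]=[N+:4]=[N-:1].CC(=O)N[C:5](C)=[CH2:9]>>CC(=O)N[C@:5]1(C)[N:1]=[N:4][N:2](C)[CH2:9]1`. Take nothing on trust and check each atom in turn. In the azide `C[N:2]=[N+:4]=[N-:1]` the methyl group stands on N2, N4 is the central nitrogen with the formal positive charge, and N1 is the terminal nitrogen with the formal negative charge. In the alkene `[CH2:9]=[C:5](C)NC(C)=O`, C5 bears a methyl group and the amide nitrogen, and C9 is the methylene end. Each new bond joins one end of the chain of three nitrogens to one end of the alkene: N2 is joined to C9, and N1 is joined to C5. The chain and the alkene are linked at both ends, so a ring closes. Count its atoms in the product `CC(=O)N[C@@:5]1(C)[CH2:9][N:2](C)[N:4]=[N:1]1`: N1, N4, N2, C9 and C5, five in all. C9-C5 drops to a single bond, and so does N2-N4. The formal charges of the azide are gone from that ring. The step drawn here, read from left to right, is a 1,3-dipolar cycloaddition of an azide to an alkene.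

Every number needs its terms stated. Unless something else is named, barriers are counted from the complex of the two partners and given in electronic energy, in the gas phase, at B3LYP-D3(BJ)/def2-SVP. Likewise, the bond orders are of Wiberg's kind, in the IAO basis. The path has a single stage.

How far apart do N2 and C9 stand, and N1 and C5, near the start of the stretch? 1% of the way along the stretch of the path in which the bonds change, the electronic energy at B3LYP-D3(BJ)/def2-SVP in the gas phase lies 11.4 kcal/mol above the complex of the two partners; N2-C9 measures 2.49 Å (bond order 0.06), N1-C5 measures 2.60 Å (0.04).

Where does the transition state lie on that stretch? The transition state comes at 40% of the stretch of the path in which the bonds change. How much of the change in N2-C9 and N1-C5 is done at that point? The two forming bonds have made 35% of their change in bond order at the transition state, on average: by that measure (under 40% early, over 60% late) it is early; where it lies on the way, in per cent of the stretch, is another measure.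

How high is that point? The calculation gives a barrier of 22.6 kcal/mol above the complex of the two partners, in electronic energy at B3LYP-D3(BJ)/def2-SVP in the gas phase. And at a second level? There the calculation arrives at a barrier of 25.8 kcal/mol above the complex of the two partners, in electronic energy at ωB97M-V/def2-TZVP//B3LYP-D3(BJ)/def2-SVP in the gas phase.

Back to the same two pairs of atoms: what do N2 and C9, and N1 and C5, show past the transition state? 75% of the way along the stretch of the path in which the bonds change, the electronic energy at B3LYP-D3(BJ)/def2-SVP in the gas phase lies 6.2 kcal/mol above the complex of the two partners; N2-C9 measures 1.72 Å (bond order 0.81), N1-C5 measures 1.89 Å (0.68).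

The path goes on beyond the point at 75% of that stretch: the energy there is still 25.5 kcal/mol above the minimum at the product end of the path. For the step as drawn, the calculation finds a reaction energy that comes to -19.3 kcal/mol between the minima at the two ends of the path, in electronic energy at B3LYP-D3(BJ)/def2-SVP in the gas phase.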